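On seeing `c12c(ncnc2n(nc1)C[CH:3]=[CH2:1])SCc1cnccc1.[C:4](#[N+:6][O-:2])c1ccc(cc1)F>>c12c(cnn2C[C@H:3]2[CH2:1][C:4](c3ccc(cc3)F)=[N:6][O:2]2)c(ncn1)SCc1cnccc1` the forecaster thought that both new bonds should form in one step. In kind, the step is a cycloaddition of a nitrile oxide to a terminal alkene. The forecaster was given the drawings, the bonds that change, the method and the questions, and no number.

I read the drawing for myself before going on. C1 is the terminal alkene carbon. C3 is its neighbour and carries the methylene group on the ring nitrogen. C4 is the nitrile oxide carbon and bears the fluorophenyl ring. N6 sits between C4 and O2. The bonds that form are C1-C4 and C3-O2. The product holds a new five-membered ring.

Now the height of the climb. The forecaster judged the alkene to be unactivated. It reasoned that the ring nitrogen on the allylic methylene should withdraw electrons only mildly. It expected little polar assistance. The forecaster concluded that the barrier should be typical of a simple monosubstituted alkene. It assumed that the fluorophenyl group would change the reactivity of the nitrile oxide very little. The forecaster reasoned that the linear nitrile oxide would have to bend at carbon. It reasoned that the alkene would have to pyramidalize. The forecaster thought that the nitrile oxide could stick to the large heteroaromatic substrate. It argued that part of that attraction would be given up to reach the alkene. That loss should add to the barrier, in the forecaster's view.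

Next come the two new bonds. The forecaster reasoned that C1-C4 should be further advanced, since C4 would attack the terminal methylene. It thought that carbon-carbon bond formation should be further advanced in additions of this kind. It expected C3-O2 to be the longer of the two at the substituted alkene carbon.

I turn to the numbers. Coordinates and energies come from the neural network potential OrbMol v2. The potential was trained to match ωB97M-V/def2-TZVPD. Geometries and energies both carry a correction from a small network trained on related steps at the potential's target DFT level. Now I need an energy: counting starts at the complex of both partners, with gas-phase electronic energy. The climb comes out as an activation barrier of 15.5 kcal/mol. The blind forecast of 16.0 kcal/mol for the barrier lies 0.5 kcal/mol over the calculated value. Just one starting conformer and arrangement of the partners was followed.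

The step as a whole comes to a reaction energy of -49.6 kcal/mol from start to end of the path. On the product side the calculation gives a C1-C4 distance of 1.51 Å at the product end and C3-O2 measuring 1.44 Å at the end of the path.

I weigh the bonds now: Wiberg bond orders and charges come from GFN2-xTB. At the transition state the new bonds show a C1-C4 bond order of 0.25 in the transition structure and a C3-O2 bond order of 0.18. Then come a C1-C3 bond order of 1.71, a C4-N6 bond order of 2.07 and an N6-O2 bond order of 1.39.

Now the forming carbon-carbon bond. The optimised structure has C1-C4 at 2.21 Å at the saddle point. The forecast of 2.24 Å for C1-C4 is 0.03 Å longer than the calculated value.

One bond remains, the carbon-oxygen bond. The same structure has C3-O2 measuring 2.26 Å in the transition state. The guess of 2.40 Å for C3-O2 is 0.14 Å longer than the calculated value.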